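Let us start with what sits on the reacting atoms of `C[CH:5]=[N+:6]=[N-:1].CN(C)C(=O)[CH:7]=[C:2](C)C>>CN(C)C(=O)[C@H:7]1[C@@H:5](C)[N:6]=[N:1][C:2]1(C)C`. On the left, C5 carries one methyl group and one hydrogen. It is double-bonded to N6, and N6 is bonded in turn to the terminal N1. On the other molecule, C7 carries the dimethylamide group and one hydrogen, and C2 carries two methyl groups. The carbonyl carbon of the amide is therefore attached directly to C7. Partner A is `C[CH:5]=[N+:6]=[N-:1]`, which bears N1, C5 and N6, and partner B is `C[C:2](C)=[CH:7]C(=O)N(C)C`, which bears C2 and C7. The step drawn here, read from left to right, is a 1,3-dipolar cycloaddition of a diazo compound to an alkene.

What must change on the board? Two bonds form, C5-C7 and N1-C2, and they close a ring of five atoms: C5, N6, N1, C2 and C7. C5-N6 drops to a single bond, and so does C7-C2. In the drawn product N6 and N1 are joined by a double bond, and both C5 and C7 keep their substituents.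

Now let us hear what a forecaster would make of this drawing, with no numbers in hand. The forecaster reasoned that C5 would more naturally go to the carbon remote from the carbonyl, and that this path would miss the best orbital match. It also reasoned that N1 would have to approach a carbon bearing two methyl groups, and that both effects should slow the step. The forecaster expected C5-C7 to lead because the methyl groups on C2 should hinder N1 and push electron density toward C2. It expected C5 to reach C7 easily, with the carbonyl pulling density away from C7, but here it mistook the alkene's polarity, since a conjugated carbonyl makes the far carbon, C2, the electrophilic one. The forecaster pictured C5-C7 as clearly further along, with a wider gap at N1-C2.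

We can now turn to the calculation and draw the saddle point. The path runs in one stage. The optimised structure has lengths of 2.31 Å for C5-C7 and 2.14 Å for N1-C2 at the transition state. On the carbon-carbon contact, the forecast of 2.20 Å for C5-C7 is 0.11 Å shorter than the calculated value and counts as a hit. The forecast of 2.60 Å for N1-C2 is 0.46 Å longer than the calculated value. In the finished ring we find C5-C7 at 1.55 Å at the product end of the path and N1-C2 at 1.50 Å.

Distances are one measure, and bond orders are another. The charges are IAO charges and the bond orders are of Wiberg's kind, in the IAO basis, at B3LYP-D3(BJ)/def2-SVP. How far has each forming bond come? The bond order of C5-C7 at the transition state, 0.32, and that of N1-C2, 0.35, are about the same. C5-C7 has made 33% of its change in bond order at the transition state, and N1-C2 has made 36% of its change in bond order. For the pair we can also write down a synchronicity of 0.95 at the transition state. The blind forecast that C5-C7 would be further along than N1-C2 at the transition state stays open: the calculation does not settle it. The remaining bonds on our list stand as follows: C5-N6 with a bond order of 1.30 at the transition state, C7-C2 with a bond order of 1.44 and N6-N1 with a bond order of 2.23.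

Where between the two ends of the path are we? The saddle point is early, and on average the two forming bonds stand at 34% of their change in bond order at the transition state. Turning to the frontier orbitals of the two molecules, the gap from the HOMO of partner A to the LUMO of partner B at B3LYP-D3(BJ)/def2-SVP, 5.0 eV, and the gap from the HOMO of partner B to the LUMO of partner A at B3LYP-D3(BJ)/def2-SVP, 5.2 eV, are about the same.

That leaves the energies. The level is ωB97X-D/def2-TZVP//B3LYP-D3(BJ)/def2-SVP in the gas phase, the energies are given in electronic energy and a barrier is counted from the complex of the two partners, unless something else is named. For the climb to the saddle point, the calculation gives a barrier that comes to 21.2 kcal/mol above the complex of the two partners, in electronic energy at ωB97X-D/def2-TZVP//B3LYP-D3(BJ)/def2-SVP in the gas phase. The blind forecast of 18.0 kcal/mol for the barrier in electronic energy above the complex of the two partners at ωB97X-D/def2-TZVP//B3LYP-D3(BJ)/def2-SVP in the gas phase lies 3.2 kcal/mol under the calculated value. Once the ring has closed, the step ends with a reaction energy that comes to -29.9 kcal/mol between the minima at the two ends of the path, in electronic energy at ωB97X-D/def2-TZVP//B3LYP-D3(BJ)/def2-SVP in the gas phase.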